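The bonds of the step `CC(O)(O)[CH2:1][CH2:8][C:7](C)=O>>C[CH:7]=O.CC(O)(O)[CH:1]=[CH2:8]` change within a ring of four atoms at the saddle point: C1, H1, C7 and C8. A carbon-hydrogen bond forms, a carbon-carbon bond breaks, a carbon-hydrogen bond breaks and a carbon-carbon single bond becomes a double bond: this pattern the step shares with the other members of its class, steps that start from one molecule, all from two public data sets, all recomputed at one level. For the class it counts which bonds change and which of them share an atom, nothing else in the molecule; no member has more than 10 non-hydrogen atoms. The reactant is a single open-chain molecule, with a ketone at one end and, at the other, a carbon that bears two hydroxyl groups and a methyl group. Two methylene carbons, C1 and C8, link these ends. C7 is the carbonyl carbon: it bears a methyl group and the carbonyl oxygen and is bonded to C8. C1 is bonded to the carbon with the two hydroxyl groups and to C8, and it carries H1 and another hydrogen. C8 carries two hydrogens. C1 and C7 are both bonded to C8, so H1 is exchanged between two carbons that share a neighbour. The C1-H1 bond breaks and the C7-H1 bond forms. The C8-C7 bond breaks, which cuts the chain into two molecules, and C1-C8 rises to a double bond. One product is acetaldehyde, whose carbonyl carbon C7 now bears the former H1. The other is an alkene: C1 keeps one hydrogen, and C8 is a terminal methylene. Measured from the minimum at the reactant end of the path, the two barriers share one level, B3LYP-D3(BJ)/def2-SVP in the gas phase, which also gave geometries and harmonic frequencies; in this class one molecule passes through the saddle point. Vibrations keep half a quantum each even at absolute zero: the zero-point energy; its change on the way to the saddle point goes into the barrier. This step's barrier: 78.3 kcal/mol in electronic energy, 74.9 kcal/mol with zero-point energy; the correction is -3.4 kcal/mol. Counted over 270 of the class's steps, the correction has a median of -3.7 kcal/mol; the middle four fifths reach from -5.7 kcal/mol to -2.9 kcal/mol; the step told here lies inside that range. For a further step of the class: its electronic barrier less 3.7 kcal/mol, margin 2.0 kcal/mol: enough in at least four of five counted steps. The rule's answer for this step is 74.6 kcal/mol, the calculated barrier 74.9 kcal/mol; they part by 0.3 kcal/mol: inside the margin.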